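How high is the barrier when this sulfide meets this alkyl chloride, and is there only one number for it?

Let us start with what is drawn: `C[S:1]Cc1ccco1.C[CH2:6][Cl:2]>>C[S@@+:1](Cc1ccco1)[CH2:6]C.[Cl-:2]`. In the sulfide, S1 carries a methyl group and a methylene group, and that methylene group is attached to a furan ring. In the chloride, C6 is a methylene carbon that carries a methyl group and Cl2. The bond S1-C6 forms. The bond C6-Cl2 breaks. Two neutral molecules end as a sulfonium cation and a chloride anion. The step drawn here, read from left to right, is a bimolecular alkylation of a sulfide by an alkyl halide to a sulfonium salt.

Now suppose you had only these structures, as a forecaster did. The forecaster reasoned that sulfur should be a competent nucleophile toward an alkyl halide. It thought that the furan ring would slightly reduce the availability of the sulfur lone pair. The forecaster judged that C6 should be open to attack and that chloride should be an acceptable leaving group. The forecaster expected the cost to come from cleaving a carbon-chlorine bond while charges separate. For the far end of the step, the forecaster reasoned that a sulfur-carbon bond would replace a carbon-chlorine bond and that a pair of ions would appear. It thought that the continuum would stabilize both ions, the small chloride especially. The forecaster concluded that the step would be endothermic.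

Now we can turn to your question, and a number needs its conditions first. What follows is electronic energy at ωB97M-V/def2-TZVP on geometries from B3LYP-D3(BJ)/ma-def2-SVP (with p functions on hydrogen) in a conductor-like polarizable continuum model of acetonitrile wherever nothing else is named, with each barrier counted from the separated molecules; the geometries were optimised in that medium too. The calculation gives a barrier of 22.5 kcal/mol in electronic energy above the separated molecules at ωB97M-V/def2-TZVP//B3LYP-D3(BJ)/ma-def2-SVP (with p functions on hydrogen) in a conductor-like polarizable continuum model of acetonitrile. As for the height of this saddle point, the blind forecast of 27.0 kcal/mol for the barrier in electronic energy above the separated molecules at ωB97M-V/def2-TZVP//B3LYP-D3(BJ)/ma-def2-SVP (with p functions on hydrogen) in a conductor-like polarizable continuum model of acetonitrile was 4.5 kcal/mol too high.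

Your second question has a plain answer: one saddle point carries several numbers, all correct. Keep the geometries and change the level. On the geometries optimised at B3LYP-D3(BJ)/ma-def2-SVP (with p functions on hydrogen), the saddle point's and those of the minima on both sides, the barrier in electronic energy above the separated molecules in a conductor-like polarizable continuum model of acetonitrile comes to 13.8 kcal/mol at B3LYP-D3(BJ)/ma-def2-SVP (with p functions on hydrogen), 16.2 kcal/mol at B3LYP-D3(BJ)/def2-TZVP, 20.0 kcal/mol at PBE0-D3(BJ)/def2-TZVP and 22.5 kcal/mol at ωB97M-V/def2-TZVP.

Now vary the surroundings, three comparisons in all. In the first comparison, going from the gas phase to a conductor-like polarizable continuum model of dichloromethane at B3LYP-D3(BJ)/ma-def2-SVP (with p functions on hydrogen), both on the geometries optimised in a conductor-like polarizable continuum model of acetonitrile, in electronic energy, lowers the barrier, counted from the separated molecules, by 9.0 kcal/mol. In the second, going from the gas phase to a conductor-like polarizable continuum model of acetonitrile at B3LYP-D3(BJ)/ma-def2-SVP (with p functions on hydrogen), both on the geometries optimised in a conductor-like polarizable continuum model of acetonitrile, in electronic energy, lowers the barrier, counted from the separated molecules, by 10.2 kcal/mol. In the third, going from the gas phase to a conductor-like polarizable continuum model of water at B3LYP-D3(BJ)/ma-def2-SVP (with p functions on hydrogen), both on the geometries optimised in a conductor-like polarizable continuum model of acetonitrile, in electronic energy, lowers the barrier, counted from the separated molecules, by 10.5 kcal/mol.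

That leaves where the step leads. The calculation finds a -2.4 kcal/mol reaction energy in electronic energy between the minima at the two ends of the path at ωB97M-V/def2-TZVP//B3LYP-D3(BJ)/ma-def2-SVP (with p functions on hydrogen) in a conductor-like polarizable continuum model of acetonitrile. Beside it stands a -6.2 kcal/mol reaction energy in electronic energy between the minima at the two ends of the path at B3LYP-D3(BJ)/ma-def2-SVP (with p functions on hydrogen) in a conductor-like polarizable continuum model of acetonitrile. Next comes a 0.6 kcal/mol reaction energy in electronic energy between the separate, relaxed molecules of the two sides at ωB97M-V/def2-TZVP//B3LYP-D3(BJ)/ma-def2-SVP (with p functions on hydrogen) in a conductor-like polarizable continuum model of acetonitrile. The blind forecast of 4.0 kcal/mol for the reaction energy in electronic energy between the separate, relaxed molecules of the two sides at ωB97M-V/def2-TZVP//B3LYP-D3(BJ)/ma-def2-SVP (with p functions on hydrogen) in a conductor-like polarizable continuum model of acetonitrile was 3.4 kcal/mol too high.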